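What can be read off the drawing before anything is computed? In `C[C:3](C)=[N+:9]=[N-:7]` the chain runs from C3 through N9 to N7, and C3 carries two methyl groups while the terminal nitrogen N7 carries none. In `[CH:5]#[C:8]Cc1cccc(Cl)c1` the triple bond lies between C5, which bears a hydrogen, and C8, which bears a methylene group linked to a chlorophenyl ring. Each end of the chain can meet either end of the triple bond, and that is the whole fork.

Which bonds form on each branch? On the substituted carbon at nitrogen path, `C[C:3](C)=[N+:9]=[N-:7].Clc1cccc(C[C:8]#[CH:5])c1>>C[C:3]1(C)[N:9]=[N:7][C:8](Cc2cccc(Cl)c2)=[CH:5]1`, the new bonds are C3-C5 and N7-C8. On the substituted carbon at carbon path, `C[C:3](C)=[N+:9]=[N-:7].Clc1cccc(C[C:8]#[CH:5])c1>>C[C:3]1(C)[N:9]=[N:7][CH:5]=[C:8]1Cc1cccc(Cl)c1`, the new bonds are C3-C8 and N7-C5. Both drawn products are rings of five atoms, and the two differ only in where the methylene arm sits.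

What could be guessed from the structures alone? The forecaster reasoned that the two methyl groups would push electron density onto C3 and make it the nucleophilic end. The forecaster argued that the accepting orbital of the alkyne would have its larger coefficient on the unsubstituted C5. The forecaster thought that joining C3 to C5 and N7 to C8 would give the best orbital match. The forecaster judged that C3 meeting C8 would press the two methyl groups against the benzylic methylene, whereas N7 could approach C8 with little penalty. The forecaster expected that the substituted carbon at nitrogen path would have the clearly lower barrier, by a moderate margin.

Unless something else is named, an energy here is an electronic energy at ωB97M-V/def2-TZVP on geometries from B3LYP-D3(BJ)/def2-SVP in the gas phase and a barrier is counted from the separated molecules. On the order of the two barriers, the blind forecast that the substituted carbon at nitrogen path would have the lower barrier holds: the barrier in electronic energy above the separated molecules at ωB97M-V/def2-TZVP//B3LYP-D3(BJ)/def2-SVP in the gas phase on the substituted carbon at carbon path, 12.7 kcal/mol, is higher than that on the substituted carbon at nitrogen path, 11.5 kcal/mol. The blind forecast of 3.0 kcal/mol for the gap by which the substituted carbon at nitrogen path would lie below the other, both barriers taken in electronic energy above the separated molecules at ωB97M-V/def2-TZVP//B3LYP-D3(BJ)/def2-SVP in the gas phase, came out 1.8 kcal/mol too large, which counts as a hit.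

What, then, is the gap itself? The barrier in electronic energy above the separated molecules at ωB97M-V/def2-TZVP//B3LYP-D3(BJ)/def2-SVP in the gas phase of the substituted carbon at nitrogen path lies 1.2 kcal/mol below that of the substituted carbon at carbon path. On that count, the substituted carbon at nitrogen path is favoured over the substituted carbon at carbon path, of the paths computed.

What has to be known next is the shape of each saddle point. In both, the reacting atoms form a ring of five atoms. The calculation places C3-C5 at 2.23 Å and N7-C8 at 2.37 Å at the transition state of the substituted carbon at nitrogen path. The rival saddle point has C3-C8 at 2.33 Å and N7-C5 at 2.26 Å at the transition state of the substituted carbon at carbon path.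

How far have the bonds come at these points? A definition belongs here: charges are IAO charges and bond orders are Wiberg bond orders in the IAO basis, at B3LYP-D3(BJ)/def2-SVP. The transition state is early in both paths.

Do the charges separate the two saddle points? At the diazo carbon, the charge on C3 at the transition state of the substituted carbon at carbon path, 0.03 e, and that at the transition state of the substituted carbon at nitrogen path, 0.04 e, are about the same. The alkyne carbons come next, with C5 with a charge of -0.26 e at the transition state of the substituted carbon at nitrogen path and C8 with a charge of -0.06 e. The same atoms on the rival path appear as C5 with a charge of -0.25 e at the transition state of the substituted carbon at carbon path and C8 with a charge of -0.08 e.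

What of the far end of each path, the finished rings? The reaction energy in electronic energy between the separate, relaxed molecules of the two sides at ωB97M-V/def2-TZVP//B3LYP-D3(BJ)/def2-SVP in the gas phase on the substituted carbon at carbon path, -60.8 kcal/mol, and that on the substituted carbon at nitrogen path, -61.7 kcal/mol, are about the same.

One check remains: how much do the two barriers depend on the method? The barrier in electronic energy above the separated molecules at B3LYP-D3(BJ)/def2-SVP in the gas phase on the substituted carbon at carbon path, 9.4 kcal/mol, and that on the substituted carbon at nitrogen path, 8.4 kcal/mol, are about the same.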